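Let us take this case slowly. Think of what the forecaster could see: the drawn structures and the bonds that change, and none of the calculated numbers. You have the same drawing in front of you: `c1c(/[CH:1]=[CH:4]/C(c2oc(cc2)C)=O)c(ccc1)Cl.[CH:6]1[CH:8]=[CH:5]C[CH:7]=1.FC(F)(F)c1cc(NC(=S)NC2CCCCC2)cc(C(F)(F)F)c1>>c1([C@@H:1]2[C@H:7]3[CH:6]=[CH:8][C@H:5](C3)[C@H:4]2C(c2oc(cc2)C)=O)ccccc1Cl.FC(F)(F)c1cc(cc(C(F)(F)F)c1)NC(=S)NC1CCCCC1`. As drawn, the step is a Diels-Alder reaction of an unsaturated carbonyl compound with a thiourea or squaramide beside it.

Read the left side with me. The substrate has its alkene between C4 and C1. C4 bears the carbonyl group with the furan ring, and C1 bears the chlorophenyl ring. The cyclopentadiene brings C7, C6, C8 and C5 as its diene. What has to change? C1-C7 forms, and C4-C5 forms. C4-C1 turns into a single bond, C7-C6 and C8-C5 each drop to a single bond, and C6-C8 turns into a double bond. The aryl cyclohexyl thiourea stands unchanged on both sides.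

What would you make of these drawings with nothing else to go on? The forecaster pictured the two nitrogen-hydrogen groups of the thiourea clasping the ketone oxygen. It reasoned that this clasp would draw electron density out of the alkene. The forecaster judged C1 to be the electrophilic end, so the diene should attack there. It expected C1-C7 to be clearly short at the saddle point and C4-C5 to be long. The forecaster argued that the chlorophenyl group on C1 would work against this, so the gap between the two lengths should be moderate. And the barrier? The forecaster assumed that the partners would lie associated at the minimum, so the barrier should gain nothing from their association. It reasoned that the reactive diene and the clasp on the oxygen would help, but the aryl group on C1 would raise the cost. From all this the forecaster guessed one figure for the barrier and one for each of the two lengths.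

Now the calculation. Structures and energies rest on OrbMol v2 (a neural network potential). The potential approximates ωB97M-V/def2-TZVPD. A small network taught on like steps at the potential's target DFT level corrected geometries and energies alike. Barriers count from the minimum on the reactant side, as gas-phase electronic energy; at the start of the path the molecules form one complex.

Take the energy of the whole step. The calculation yields an energy change of -20.2 kcal/mol between the path's two minima, the products staying together as one complex. And how high is the climb? The step has an activation barrier of 16.6 kcal/mol. The blind forecast of 17.0 kcal/mol for the barrier turned out 0.4 kcal/mol too high. The start is one located arrangement of the partners, in one conformer, which need not be the lowest.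

Next, the bonds. The Wiberg bond orders are those of GFN2-xTB. Look at the alkene of the substrate, which shows C4-C1 with a bond order of 1.39 at the saddle point. The diene carbons show C7-C6 with a bond order of 1.42, C6-C8 with a bond order of 1.39 and C8-C5 with a bond order of 1.50. The two bonds that form show C1-C7 with a bond order of 0.38 and C4-C5 with a bond order of 0.22.

Now the distances themselves. The product has C1-C7 of length 1.58 Å at the product end and C4-C5 measuring 1.58 Å in the path's last minimum. What about the saddle point? The optimised structure shows a C1-C7 distance of 2.07 Å in the transition structure. The guess of 2.08 Å for C1-C7 turned out 0.01 Å too long. And the other new bond? Here you find C4-C5 at 2.37 Å in the transition structure. The guess of 2.62 Å for C4-C5 proved 0.25 Å too long. A hydrogen bond that is not drawn joins a hydrogen on nitrogen of the aryl cyclohexyl thiourea to a carbonyl oxygen at all three points. Not drawn is a hydrogen bond at all three points, from another hydrogen on nitrogen of the aryl cyclohexyl thiourea to a carbonyl oxygen. The carbonyl group on the alkene lies under the diene (endo), and the other approach is not told here.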